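`Fc1ccc([N:3]=[N+:7]=[N-:2])cc1.COB(OC)[CH:6]=[CH2:9]`

Take nothing on trust except the drawing. Two bonds have to be made, N3-C6 and N2-C9, and the drawing to check them against is `Fc1ccc([N:3]=[N+:7]=[N-:2])cc1.COB(OC)[CH:6]=[CH2:9]>>COB(OC)[C@@H:6]1[N:3](c2ccc(F)cc2)[N:7]=[N:2][CH2:9]1`. The step drawn here, read from left to right, is a 1,3-dipolar cycloaddition of an azide to an alkene. Check the labels atom by atom. N3 carries the fluorophenyl ring, N7 is the central azide nitrogen with the formal positive charge, and N2 is the terminal nitrogen with the formal negative charge. C6 carries boron with its two methoxy groups, and C9 is the methylene end of the alkene. The new bond N3-C6 joins the nitrogen that bears the fluorophenyl ring to the carbon that bears boron; the new bond N2-C9 joins the terminal nitrogen to the methylene end. N3-N7 drops to a single bond. C6-C9 drops to a single bond. N2 and N7 are drawn doubly bonded on both sides of the arrow. Every atom of both reactants stays in the drawn product, and that product holds a five-membered ring.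

Numbers need ground rules, stated once. Unless the sentence names something else, read every energy as electronic energy at B3LYP-D3(BJ)/def2-SVP in the gas phase and every barrier as measured from the complex of the two partners. And by bond order is meant the Wiberg bond order in the IAO basis.

How far apart do N3 and C6 stand, and N2 and C9, at a point on the climb? Once 23% of the stretch of the path in which the bonds change lies behind, the electronic energy at B3LYP-D3(BJ)/def2-SVP in the gas phase has come to 13.3 kcal/mol above the complex of the two partners; N3-C6 measures 2.40 Å (bond order 0.12), N2-C9 measures 2.34 Å (0.17). Where does the transition state lie? The transition state is reached at 45% of the stretch of the path in which the bonds change. How high is that barrier? The calculation finds a barrier that comes to 16.9 kcal/mol above the complex of the two partners, in electronic energy at B3LYP-D3(BJ)/def2-SVP in the gas phase. Beside it stands a barrier that comes to 21.3 kcal/mol above the complex of the two partners, in electronic energy at ωB97M-V/def2-TZVP//B3LYP-D3(BJ)/def2-SVP in the gas phase. How far have the two forming bonds come by that transition state? The two forming bonds have made 36% of their change in bond order at the transition state, on average: by that measure (under 40% early, over 60% late) it is early; where it lies on the way, in per cent of the stretch, is another measure. The path runs in one stage.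

Look again at N3 and C6, and at N2 and C9: where do these atoms stand at the next point of the path? Once 49% of the stretch of the path in which the bonds change lies behind, the electronic energy at B3LYP-D3(BJ)/def2-SVP in the gas phase has come to 16.8 kcal/mol above the complex of the two partners; N3-C6 measures 2.17 Å (bond order 0.33), N2-C9 measures 2.01 Å (0.47). The path goes on beyond the point at 49% of that stretch: the energy there is still 38.0 kcal/mol above the minimum at the product end of the path. The step as a whole comes out with a reaction energy that comes to -21.2 kcal/mol between the minima at the two ends of the path, in electronic energy at B3LYP-D3(BJ)/def2-SVP in the gas phase.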